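`C/[N:7]=[C:1](\C)[C:2](O)=[C:4]=O`

The bonds to be made and unmade here join N7, C1, C2 and C4, labelled in this reaction: `C/[N:7]=[C:1](\C)[C:2](O)=[C:4]=O>>C[N:7]1[C:4](=O)[C:2](O)=[C:1]1C`. Sorted by what happens to the bonds, this step stands with steps that start from one molecule, from a public data set, recomputed at one level, in which likewise a carbon-nitrogen bond forms, a carbon-carbon single bond becomes a double bond, a carbon-carbon double bond becomes a single bond and a carbon-nitrogen double bond becomes a single bond. In the steps of one class the same bonds change and the same ones share an atom; the members have at most 9 non-hydrogen atoms. The reactant is a single open chain with an imine at one end and a ketene at the other. N7, the imine nitrogen, bears a methyl group and a double bond to C1. C1 bears the second methyl group and a single bond to C2. C2 bears a hydroxyl group and a double bond to C4, and C4, the central carbon of the ketene, bears a double bond to its oxygen. N7 and C4 are linked only through C1 and C2. N7-C4 forms, joining the two ends of the chain. C2-C4 drops to a single bond, C2-C1 rises to a double bond, and C1-N7 drops to a single bond. At the saddle point the reacting atoms form a ring of four atoms. The product is a cyclic amide, a ring of four atoms in which N7 bears three single bonds, C4 is the amide carbonyl carbon, and C1 and C2, with their methyl and hydroxyl groups, share the ring's double bond. One level throughout, B3LYP-D3(BJ)/def2-SVP, gas phase, geometries and harmonic frequencies included; in this class one molecule passes through the saddle point; each barrier is taken from the minimum at the reactant end of the path. The energy that vibrations keep at absolute zero, the zero-point energy, differs between starting point and saddle point: that difference is added to the electronic barrier. A correction of -0.5 kcal/mol leads from this step's barrier of 9.1 kcal/mol in electronic energy to 8.6 kcal/mol with zero-point energy. Over 212 counted steps of the class: a median correction of -1.3 kcal/mol, -2.0 kcal/mol to -0.8 kcal/mol for four in five; this step's correction lies over that range. The rule to carry over: electronic barrier less 1.3 kcal/mol gives the barrier with zero-point energy, within 0.7 kcal/mol for at least four in five counted steps. Here: 7.8 kcal/mol with the median correction, 8.6 kcal/mol by the calculation: 0.8 kcal/mol apart, outside the margin.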